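Notes on this step, groups first: `CC[C:6](C)=[C:2]=O.CC(C)C=[C:1]=[O:8]>>CC[C@@:6]1(C)[C:2](=O)[O:8]/[C:1]1=C\C(C)C`. C6 carries an ethyl and a methyl group and is doubly bonded to C2, the central carbon of one ketene. C1 is the central carbon of the other ketene: it is doubly bonded to O8, and its carbon neighbour bears an isopropyl group. C6-C1 forms and C2-O8 forms, while C6-C2 drops to a single bond and C1-O8 drops to a single bond. The product holds a four-membered ring. In it C6 is a quaternary carbon, C2 keeps its carbonyl oxygen and C1 carries an exocyclic double bond. The step drawn here, read from left to right, is a [2+2] cycloaddition of two ketenes to a 4-alkylidene beta-lactone (the diketene type).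

The forecaster reasoned that the ethyl and methyl groups should make C6 a better nucleophile toward C1, which should help. It reasoned that the same groups should also hurt by making C6 quaternary. The forecaster thought the isopropyl-bearing end at C1 would hinder the approach as well. On balance it expected a barrier somewhat above that of unsubstituted ketenes. The forecaster judged the exchange of two cumulene pi bonds for two new single bonds to be clearly downhill. It thought the four-membered ring and the quaternary carbon would temper that.

Now the climb itself. The level is ωB97M-V/def2-TZVP//B3LYP-D3(BJ)/def2-SVP in the gas phase and the energies are given in electronic energy, unless something else is named; a barrier is counted from the separated molecules. The calculation arrives at a 16.1 kcal/mol barrier in electronic energy above the separated molecules at ωB97M-V/def2-TZVP//B3LYP-D3(BJ)/def2-SVP in the gas phase. On the height of the saddle point, the blind forecast of 30.0 kcal/mol for the barrier in electronic energy above the separated molecules at ωB97M-V/def2-TZVP//B3LYP-D3(BJ)/def2-SVP in the gas phase was 13.9 kcal/mol too high.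

That is one of two starting points. The other one gives a 19.3 kcal/mol barrier in electronic energy above the complex of the two partners at ωB97M-V/def2-TZVP//B3LYP-D3(BJ)/def2-SVP in the gas phase. The distance between the two zeros can be read at the level of the geometries too. Counted from the complex of the two partners the barrier in electronic energy at B3LYP-D3(BJ)/def2-SVP in the gas phase is 4.7 kcal/mol higher than counted from the separated molecules. One caution: in a basis of this size each partner borrows the other's basis functions once the two are close, which lowers the complex and the transition state by a few kcal/mol against the separated molecules (basis-set superposition).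

Now hold the geometries fixed and change the level. The barrier in electronic energy above the separated molecules in the gas phase, always with the saddle point and the minima on both sides as optimised at B3LYP-D3(BJ)/def2-SVP, comes to 15.1 kcal/mol at B3LYP-D3(BJ)/def2-SVP, 20.8 kcal/mol at B3LYP/6-31G(d), 16.5 kcal/mol at M06-2X/6-311+G(d,p), 13.4 kcal/mol at PBE0-D3(BJ)/def2-TZVP and 16.1 kcal/mol at ωB97M-V/def2-TZVP. Going from B3LYP-D3(BJ)/def2-SVP to B3LYP/6-31G(d)//B3LYP-D3(BJ)/def2-SVP, in electronic energy in the gas phase, raises the barrier, counted from the separated molecules, by 5.8 kcal/mol. Next, going from B3LYP-D3(BJ)/def2-SVP to M06-2X/6-311+G(d,p)//B3LYP-D3(BJ)/def2-SVP, in electronic energy in the gas phase, raises the barrier, counted from the separated molecules, by 1.4 kcal/mol. Then, going from B3LYP-D3(BJ)/def2-SVP to PBE0-D3(BJ)/def2-TZVP//B3LYP-D3(BJ)/def2-SVP, in electronic energy in the gas phase, lowers the barrier, counted from the separated molecules, by 1.6 kcal/mol.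

Last, where the step leads. The step has a reaction energy of -35.2 kcal/mol in electronic energy between the separate, relaxed molecules of the two sides at ωB97M-V/def2-TZVP//B3LYP-D3(BJ)/def2-SVP in the gas phase. The blind forecast of -20.0 kcal/mol for the reaction energy in electronic energy between the separate, relaxed molecules of the two sides at ωB97M-V/def2-TZVP//B3LYP-D3(BJ)/def2-SVP in the gas phase was 15.2 kcal/mol too high. The path has a reaction energy of -31.0 kcal/mol in electronic energy between the minima at the two ends of the path at ωB97M-V/def2-TZVP//B3LYP-D3(BJ)/def2-SVP in the gas phase. The same path shows a reaction energy of -28.8 kcal/mol in electronic energy between the minima at the two ends of the path at B3LYP-D3(BJ)/def2-SVP in the gas phase.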